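In `C1CCC(C)(C)C(=C1C)/[CH:3]=[CH:4]/[C:2](=O)/C=C(/SC)Nc1ccc(OC)cc1.OCC[S-:9]>>C1CCC(C)(C)C([C@@H:3](/[CH:4]=[C:2]([O-])/C=C(/SC)Nc2ccc(cc2)OC)[S:9]CCO)=C1C`, C3 carries one hydrogen and a ring carbon, while C4 carries one hydrogen and joins C3 to the carbonyl carbon C2. The ring has six carbons. The carbon that links it to the chain is doubly bonded to a ring carbon with one methyl group and singly bonded to a ring carbon with two methyl groups. On the other side of C2 stands a carbon-carbon double bond, and its far carbon carries a methylthio group and a nitrogen with one hydrogen and a para-methoxyphenyl group. The hydroxyethanethiolate has its negative charge on S9, two carbons away from its hydroxyl group.

In kind, the step is a conjugate addition of a thiolate to an unsaturated carbonyl compound.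

C3-S9 forms as a new bond. C4-C3 turns into a single bond and C2-C4 becomes double, and in the product the oxygen on C2 is singly bonded and carries the negative charge. In the product, C3 bears four different groups. The source of structures and energies is OrbMol v2, which is a neural network potential. The potential was built to copy ωB97M-V/def2-TZVPD. A small network trained on related steps at the potential's target DFT level corrected geometries and energies alike.

How close are C3 and S9 at the saddle point? The optimised structure shows C3-S9 of length 2.41 Å at the transition state. Beside it stands C3-S9 measuring 1.90 Å at the product end.

What has become of the bonds in the chain in that transition state? The charges and the Wiberg bond orders stem from GFN2-xTB. Here the calculation returns C3-S9 with a bond order of 0.38 at the transition state, C4-C3 with a bond order of 1.43 and C2-C4 with a bond order of 1.25.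

Which partner gives up electrons? The hydroxyethanethiolate has given up electron density at the saddle point, and the substrate has taken up electron density at the transition state.

How large is the barrier? For the energies, gas-phase electronic energy is meant, counted from the complex of both partners. The computation shows an 8.3 kcal/mol barrier. The barrier starts from a single conformer and arrangement of the partners, and a lower one is not ruled out.

Where does the step finish? The product side comes in with a 3.5 kcal/mol reaction energy, from the first minimum to the last. Not drawn is a hydrogen bond at all three points, from a hydroxyl hydrogen to S9. The saddle point lies below the separated partners.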